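In `FC(F)C[C:7]#[CH:2].C[S:6][OH:3]>>C[S@@:6]([C:7](CC(F)F)=[CH2:2])=[O:3]`, the terminal alkyne carbon C2 carries one hydrogen, and its neighbour C7 carries a methylene group bound to a difluoromethyl carbon; in the partner, S6 carries a methyl group and O3, and O3 carries H3. The step drawn here, read from left to right, is a syn addition of a sulfenic acid to an alkyne over five centres, giving the vinyl sulfoxide. The left side holds two molecules: the terminal alkyne `[CH:2]#[C:7]CC(F)F`, with a triple bond between C2 and C7, and the sulfenic acid `C[S:6][OH:3]`. The right side holds one molecule, the vinyl sulfoxide `[CH2:2]=[C:7](CC(F)F)[S@:6](C)=[O:3]`. Two bonds are new there, C2-H3 and C7-S6, and O3-H3 is gone: H3 passes from O3 to C2. C2-C7 is drawn as a double bond in the product, and C2 is a methylene end with two hydrogens, the former H3 among them. S6 carries the methyl group, C7 and O3, the sulfur-oxygen link is drawn double, and the drawing gives S6 one fixed configuration. All energies are electronic energies in the gas phase; the two levels differ in how the energy is computed, not in the structures: the geometries are those of B3LYP-D3(BJ)/def2-SVP; reaction energies are differences between the separate, relaxed molecules of the two sides. This step's reaction energy is -28.2 kcal/mol at M06-2X/def2-TZVP and -31.0 kcal/mol at ωB97M-V/def2-TZVP: a shift of -2.8 kcal/mol. For this class (339 counted steps), shifts run from -3.4 kcal/mol to -2.5 kcal/mol in eight cases of ten, with a median of -2.9 kcal/mol; among those counted, this step lies inside that span. For a further step of this class, take 2.9 kcal/mol off the value at M06-2X/def2-TZVP, and the result estimates that step's reaction energy at ωB97M-V/def2-TZVP, with a margin of 0.5 kcal/mol, as far as that span reaches from the median; the margin is on the shift between the two levels alone, not on how accurate either level is. Worked on this step, -28.2 kcal/mol less 2.9 kcal/mol makes -31.1 kcal/mol, where ωB97M-V/def2-TZVP gives -31.0 kcal/mol; the two values lie 0.1 kcal/mol apart, inside the margin; if the 2.9 kcal/mol is left out, the gap comes to 2.8 kcal/mol.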